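At the reactant end of the path, before any bond has started to change, there is one open-chain molecule, `C=C/C=C/COCC(=C)c1ccco1`, and the step that starts from it is `c1coc([C:3](COC/[CH:8]=[CH:2]/[CH:6]=[CH2:4])=[CH2:5])c1>>c1coc([C@:3]23COC[C@@H:8]2[CH:2]=[CH:6][CH2:4][CH2:5]3)c1`. As drawn, from left to right, this step is an intramolecular Diels-Alder reaction.

Diene and dienophile belong to the same chain. The diene unit runs through C8, C2, C6 and C4 in that sequence: C2-C8 and C4-C6 are drawn as double bonds, and C6-C2 is the single bond between them. The dienophile unit is the double bond C5-C3. A linker of three atoms connects the two units: a methylene group on C3, the ether oxygen, and a methylene group on C8.

The reacting atoms differ in what they bear. C4 and C5 are bare methylene ends, each with two hydrogens and no substituent. C2 and C6 each bear one hydrogen. C8, at the other terminus of the diene unit, bears one hydrogen and the methylene group of the linker, and the ether oxygen is attached to that methylene group. C3 bears no hydrogen: its two substituents are the methylene group of the linker and a furan ring, attached through the ring carbon adjacent to the ring oxygen. The furan ring thus stands directly on a reacting atom, while its own atoms carry no labels and none of its bonds changes as drawn.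

Two bonds form and none breaks. C4-C5 forms between the two methylene ends, and C8-C3 forms between the carbon bearing the linker on the diene side and the carbon bearing the furan ring. C6-C2 rises to a double bond. C4-C6, C2-C8 and C5-C3 each drop to a single bond.

The product is the bicyclic molecule `[CH:6]1=[CH:2][C@H:8]2COC[C@:3]2(c2ccco2)[CH2:5][CH2:4]1`. Its six-membered ring consists of C3, C5, C4, C6, C2 and C8, and holds the one remaining double bond of that ring between C6 and C2. Its five-membered ring consists of C3, C8, the two linker methylene groups and the ether oxygen. The two rings share C8-C3. In the product, C3 is bonded to four carbons, one of them in the furan ring, and C8 keeps its one hydrogen.

At B3LYP-D3(BJ)/def2-SVP in the gas phase: electronic energies, counted from the minimum at the reactant end of the path; a bond's progress is the share made of its change in Wiberg bond order between the path's two ends. 17.4 kcal/mol up to the saddle point, -28.3 kcal/mol from end to end of the path. The saddle point has C4-C5 at 2.18 Å (bond order 0.42) and C8-C3 at 2.33 Å (bond order 0.25). 34%: so far, on the mean, the two forming bonds have come at the saddle point; over 166 steps of the class, computed alike, the median is 35%, and the middle eight tenths run from 33% to 38%: this step lies at the lower edge of that span, within a point of its end. Up to a reaction energy of -36.3 kcal/mol, their median, these steps make up the more downhill half, with saddle points at a median of 34%; the other half at 37%: in this class the bonds have come less far at the saddle points of the more downhill steps; this step is of the less downhill half. Over 87 classes computed alike the classes' saddle points lie at a median of 27% in the most downhill third of the classes, by their median reaction energies (-107.9 kcal/mol to -31.5 kcal/mol), of 39% in the middle third and of 51% in the third at the uphill end (-9.5 kcal/mol to +39.7 kcal/mol); this step's class, at -36.3 kcal/mol, stands in the first third; for related steps textbooks know this direction, the more downhill the earlier the saddle point, as the Hammond postulate. Eight of ten or more of the steps of this step's class keep within 3 points of its median; allow for as much on a next step of the class; less far the more downhill that next step is.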